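Before any energy, what do the structures themselves show? `O=[N+]([O-])c1ccc([C:6]#[N+:2][CH2-:8])cc1.C=[C:5]=[CH2:1]>>C=[C:5]1[CH2:8][N:2]=[C:6](c2ccc([N+](=O)[O-])cc2)[CH2:1]1` In the first partner, C6 carries a benzene ring with a nitro group para to it. N2 sits between C6 and C8, with a formal positive charge on N2 and a formal negative charge on C8, a methylene end. In the second partner, C5 is the central carbon, double-bonded to C1 and to a further methylene end. The drawing demands two new bonds, C6-C1 and C8-C5, while N2-C6 drops from a triple to a double bond and C1-C5 drops to a single bond. The other double bond at C5 survives outside the ring of the product, a five-membered ring with one nitrogen.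

The step drawn here, read from left to right, is a 1,3-dipolar cycloaddition of a nitrile ylide to an alkene.

The drawing still leaves two matters open. How high is the saddle point on the way to that ring? And how far does a barrier for this one step differ from level to level? The saddle point and the minima on both sides were optimised at B3LYP-D3(BJ)/def2-SVP, and each further level here is a single point on those geometries.

A convention comes first: what follows is electronic energy at B3LYP-D3(BJ)/def2-SVP in the gas phase, with each barrier counted from the separated molecules, wherever nothing else is named. At the level of the geometries, the calculation gives a barrier that comes to 6.8 kcal/mol above the separated molecules, in electronic energy at B3LYP-D3(BJ)/def2-SVP in the gas phase. The overall step carries a reaction energy of -83.3 kcal/mol between the separate, relaxed molecules of the two sides, in electronic energy at B3LYP-D3(BJ)/def2-SVP in the gas phase.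

Can a sceptic stop at that level? Take M06-2X/def2-TZVP next. On those geometries, the climb to the saddle point appears as a barrier that comes to 10.0 kcal/mol above the separated molecules, in electronic energy at M06-2X/def2-TZVP//B3LYP-D3(BJ)/def2-SVP in the gas phase. The overall step there carries a reaction energy of -85.0 kcal/mol between the separate, relaxed molecules of the two sides, in electronic energy at M06-2X/def2-TZVP//B3LYP-D3(BJ)/def2-SVP in the gas phase. Set against B3LYP-D3(BJ)/def2-SVP, M06-2X/def2-TZVP//B3LYP-D3(BJ)/def2-SVP raises the barrier, counted from the separated molecules, by 3.2 kcal/mol; both barriers are in electronic energy in the gas phase.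

What does ωB97M-V/def2-TZVP report for the climb? On the same geometries, it yields a barrier that comes to 9.7 kcal/mol above the separated molecules, in electronic energy at ωB97M-V/def2-TZVP//B3LYP-D3(BJ)/def2-SVP in the gas phase. For the overall step it yields a reaction energy of -89.4 kcal/mol between the separate, relaxed molecules of the two sides, in electronic energy at ωB97M-V/def2-TZVP//B3LYP-D3(BJ)/def2-SVP in the gas phase. Set against B3LYP-D3(BJ)/def2-SVP, ωB97M-V/def2-TZVP//B3LYP-D3(BJ)/def2-SVP raises the barrier, counted from the separated molecules, by 2.9 kcal/mol; both barriers are in electronic energy in the gas phase.

One level remains to be examined, ωB97X-D/def2-SVP. Here the climb comes out as a barrier that comes to 9.3 kcal/mol above the separated molecules, in electronic energy at ωB97X-D/def2-SVP//B3LYP-D3(BJ)/def2-SVP in the gas phase. The overall step comes with a reaction energy of -92.9 kcal/mol between the separate, relaxed molecules of the two sides, in electronic energy at ωB97X-D/def2-SVP//B3LYP-D3(BJ)/def2-SVP in the gas phase. Set against B3LYP-D3(BJ)/def2-SVP, ωB97X-D/def2-SVP//B3LYP-D3(BJ)/def2-SVP raises the barrier, counted from the separated molecules, by 2.5 kcal/mol; both barriers are in electronic energy in the gas phase.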